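`CC(=O)C1CC[C:2](=[O+:9][O-:3])CC1`

The bonds to make and break run between C2, O3 and O9, labelled in the drawing: `CC(=O)C1CC[C:2](=[O+:9][O-:3])CC1>>CC(=O)C1CC[C:2]2(CC1)[O:9][O:3]2`. As drawn, from left to right, this step is a closure of a carbonyl oxide to a dioxirane. The molecule on the left is a six-membered carbocycle with an acetyl group on one ring carbon and a carbonyl oxide unit on the ring carbon across from it. In that unit C2 carries a double bond to O9, and O9 carries a single bond to the end oxygen, O3. O9 bears the formal positive charge and O3 the formal negative charge. The molecule on the right is a spiro compound: a six-membered carbocycle shares one carbon with a three-membered ring that holds two oxygens. The shared carbon is C2, and the two oxygens are O9 and O3. The one new bond is C2-O3, which closes the dioxirane ring. C2-O9 drops to a single bond. No bond is drawn as broken outright, and neither oxygen bears a formal charge on the right. C2, with its double bond gone, carries four single bonds in the product, two of them to oxygen. O3, a one-bonded oxygen on the left, has two bonds on the right. Everything here is at B3LYP-D3(BJ)/def2-SVP in the gas phase, the geometries and harmonic frequencies too; both reaction energies are taken between the reactant and the product, each at its lowest located minimum, the reactant side's energy being taken off the product side's; in this class one molecule becomes another; free energies are for ideal gases at 298.15 K, each species at 1 atm; the entropy term of a correction is minus that temperature times the change of entropy, so a loss of entropy gives it a plus sign. This step has an electronic reaction energy of -20.4 kcal/mol; in free energy it stands at -19.5 kcal/mol: a correction of +0.9 kcal/mol. +0.6 kcal/mol is the entropy term by itself: with the count of molecules unchanged, translation carries over and rotation nearly so; the remaining +0.3 kcal/mol of the correction comes from zero-point energy and thermal enthalpy. Leaving the class aside and counting all 17,607 computed steps in which one molecule becomes another, none larger than 26 non-hydrogen atoms, the correction has a median of +0.1 kcal/mol, and four in five lie between -1.6 kcal/mol and +3.1 kcal/mol; for any such step of a class not counted here the rule by the count of molecules lets the electronic reaction energy stand as the estimate; margin 3.0 kcal/mol. Within the class, over 32 counted steps, the correction has its median at +1.1 kcal/mol; +0.3 kcal/mol to +1.6 kcal/mol holds four of five; this step lies inside that range. Knowing the class sharpens the estimate: add 1.1 kcal/mol to the electronic reaction energy of a further step to reach the one in free energy, margin 0.8 kcal/mol (how far that range reaches from its median: at least four in five of the counted steps stay within that margin); both margins are on the correction between the two kinds of energy, neither on the level's own error; 0.8 kcal/mol on a median correction of 1.1 kcal/mol: more than half: what the class adds for a further step is the direction of the correction more than a number. On this step the rule by the count of molecules adds nothing: -20.4 kcal/mol against -19.5 kcal/mol computed, 0.9 kcal/mol apart, inside the count's margin of 3.0 kcal/mol. The class's rule yields -20.4 kcal/mol plus 1.1 kcal/mol, that is -19.3 kcal/mol, and leaves 0.2 kcal/mol to the computed -19.5 kcal/mol: inside the class's margin of 0.8 kcal/mol; here the class's rule comes nearer.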